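The step is drawn as `F[C:8](=[CH2:1])[CH:6]=[O:3].CCO[CH:5]=[CH2:4]>>CCO[C@H:5]1[O:3][CH:6]=[C:8](F)[CH2:1][CH2:4]1`. As drawn, from left to right, this step is a hetero-Diels-Alder reaction of a heterodiene with an alkene. The heterodiene is an unsaturated aldehyde whose reacting chain runs O3, C6, C8, C1: the carbonyl oxygen O3 is double-bonded to C6, C6 carries one hydrogen, and its neighbour C8 carries a fluorine atom and a double bond to the methylene end C1. The alkene is ethyl vinyl ether: C5 carries the ethoxy group and one hydrogen, and C4 is its methylene end. The right side holds one molecule, a six-membered ring made of O3, C5, C4, C1, C8 and C6, with O3 as its one ring oxygen. Two bonds are new on that side: C1-C4 forms between the two methylene ends, and O3-C5 forms between the carbonyl oxygen and the ethoxy-bearing carbon. The three double bonds of the left side are gone: C6-O3, C1-C8 and C4-C5 each drops to a single bond. C8-C6 rises to a double bond, and the fluorine atom stands on C8 of this ring alkene. C5 now carries two oxygens, O3 and the ethoxy oxygen; it is a stereocentre, drawn in one of its two configurations. The comparison is of electronic energies in the gas phase; a reaction energy is the difference between the separate, relaxed molecules of the two sides; one set of geometries, optimised at B3LYP-D3(BJ)/def2-SVP, serves both levels. The reaction energy of this step is -27.6 kcal/mol at B3LYP/def2-SVP, -33.5 kcal/mol at B3LYP-D3(BJ)/def2-SVP; the shift is -5.9 kcal/mol. Among the 174 steps counted for this class, shifts run from -8.8 kcal/mol to -5.6 kcal/mol in eight cases of ten, with a median of -6.8 kcal/mol; this step, one of those counted, lies inside that span. Given a further step of the class, its reaction energy at B3LYP/def2-SVP less 6.8 kcal/mol stands for the one at B3LYP-D3(BJ)/def2-SVP, give or take 2.0 kcal/mol, as far as that span reaches from the median; the margin is on the shift between the two levels alone, not on how accurate either level is. On this step: -27.6 kcal/mol less 6.8 kcal/mol gives -34.4 kcal/mol, where B3LYP-D3(BJ)/def2-SVP gives -33.5 kcal/mol; 0.9 kcal/mol apart, inside the margin.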